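`CN1[CH2:4][C:5](c2ccc(Cl)cc2)=[C:6](C)[CH2:7]1>>Cn1[cH:4][c:5](-c2ccc(Cl)cc2)[c:6](C)[cH:7]1.[H][H]`

`CC(C)[C:5]1=[C:6](C)[CH2:7]N(C)[CH2:4]1>>CC(C)[c:5]1[c:6](C)[cH:7]n(C)[cH:4]1.[H][H]`

The pair shown is made of two reactions of a single class: each time, from left to right as drawn, a loss of dihydrogen from a five-membered ring (a 1,4-elimination across the ring).

The single change between the two structures is the group on C5: a 4-chlorophenyl group in the 4-chlorophenyl member, an isopropyl group in the isopropyl member. On the left-hand side of each reaction stands one molecule, a five-membered ring of one nitrogen and four carbons. The nitrogen carries a methyl group and is bonded to C4 and C7, both ring methylene carbons; C5 and C6 are joined by a double bond, and C6 bears a methyl group. On the right-hand side stand two molecules: a pyrrole with the same ring atoms, and dihydrogen. In both members H4-H7 forms, between two hydrogens that on the left-hand side are attached to the ring, H4 on C4 and H7 on C7; H4-C4 and C7-H7 break. In the ring as drawn, C4-C5 rises to a double bond, C6-C7 rises to a double bond, and C5-C6 drops to a single bond. The changed group stands on C5 on both sides of each reaction. C5 is itself an atom of those ring bonds, and it lies next to C4, the carbon that bears H4 on the left-hand side. From C7, the carbon that bears H7, the group is further off, with C6 between them.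

For both members the reaction energy is taken between the separate, relaxed molecules of the two sides, right-hand side less left-hand side; reaction energies are ranked with their signs, the more negative being the lower, and not ranked at 1.0 kcal/mol or less apart; the same structures, those optimised in the gas phase, are used in both media; the reaction energies compared are electronic ones, from the single level B3LYP-D3(BJ)/def2-SVP.

In the gas phase, 6.0 kcal/mol is computed as the reaction energy of the 4-chlorophenyl member, 6.8 kcal/mol as that of the isopropyl member, 0.8 kcal/mol from each other: no lower member is named.

In a conductor-like polarizable continuum model of acetonitrile the 4-chlorophenyl member shows a reaction energy of 4.1 kcal/mol, the isopropyl member one of 5.3 kcal/mol, so that the 4-chlorophenyl member lies 1.2 kcal/mol lower.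

The difference, the isopropyl member's reaction energy less the 4-chlorophenyl member's, is what a formal exchange would cost or give: the isopropyl member's reaction forwards together with the 4-chlorophenyl member's backwards.

The 4-chlorophenyl member's reaction energy shifts by -1.9 kcal/mol between the gas phase and the conductor-like model of acetonitrile; the isopropyl member's shifts by -1.5 kcal/mol; the difference reads +0.8 kcal/mol in the gas phase and +1.2 kcal/mol in the conductor-like model of acetonitrile and so changes by 0.4 kcal/mol.

The count for this class covers 213 pairs built from 178 reactions: signs aside, the median is 1.1 kcal/mol for a reaction energy's shift and 0.1 kcal/mol for a difference's change, and 0.3 kcal/mol bounds the change in eight pairs out of ten; for the 88 pairs that can be ranked in the gas phase, the ranking in the conductor-like model of acetonitrile is the same in 82, reversed in none and too close to call in 6; the pairs counted for the class include this pair.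

Looking ahead to the next pair of this class, the difference in the conductor-like model of acetonitrile can be put equal to the one in the gas phase, a rule that is off by 0.3 kcal/mol or less eight times out of ten; of the 88 ranked pairs the ranking survives in 82; one reaction energy alone shifts by 1.1 kcal/mol in the median, at least double the 0.1 kcal/mol of a difference; the 0.3 kcal/mol reflects how the differences scatter, not how accurate the continuum model is.

Held against that rule, this pair's difference changes by 0.4 kcal/mol, outside the rule's 0.3 kcal/mol; in the gas phase no lower member can be named, while in the conductor-like model of acetonitrile the 4-chlorophenyl member lies lower.

How often such an estimate holds was counted on some computed cases of the class; for further cases it may hold less often.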